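Which bonds have to be made and broken in `N#C[C:11]1=[C:10](C#N)[C@H:6]2[CH2:7][CH2:5][C@@H:3]1[CH:8]=[C:1]2c1ccc(Br)cc1>>N#C[c:11]1[c:10](C#N)[cH:6][c:1](-c2ccc(Br)cc2)[cH:8][cH:3]1.[CH2:7]=[CH2:5]`? C6-C7 and C3-C5 break, and C5-C7, a single bond on the left, rises to a double bond.

The step drawn here, read from left to right, is a retro-Diels-Alder loss of an alkene from a bicyclooctadiene to an arene.

What is the molecule on the left? It is `N#C[C:10]1=[C:11](C#N)[C@H:3]2[CH:8]=[C:1](c3ccc(Br)cc3)[C@@H:6]1[CH2:7][CH2:5]2`, a bicycle with C6 and C3 as its two bridgeheads, each of which carries one hydrogen. Three bridges of two carbons each join these bridgeheads. One bridge is C10 and C11, joined by a double bond, with C10 bonded to C6 and C11 bonded to C3. A second is C1 and C8, also joined by a double bond, with C1 bonded to C6 and C8 bonded to C3. The third is a pair of methylene carbons, C7 on C6 and C5 on C3.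

What sits on the unsaturated bridges? C10 and C11 each carry a cyano group. C1 carries a phenyl ring with bromine para to the point of attachment, and C8 carries one hydrogen.

What stands on the right? There are two molecules. One is `[CH2:7]=[CH2:5]`, ethene, built from C7 and C5, each with its two hydrogens. The other is `N#C[c:11]1[cH:3][cH:8][c:1](-c2ccc(Br)cc2)[cH:6][c:10]1C#N`, whose central ring has six carbons and no bridge across it. Its ring runs C11, C10, C6, C1, C8, C3 and back to C11.

Where do the two former bridgeheads lie in that ring? C6 and C3 are para to each other, and each carries a hydrogen. The bromophenyl group on C1 is para to the cyano group on C11.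

The comparison is of electronic energies in the gas phase; reaction energies are differences between the separate, relaxed molecules of the two sides; one set of geometries, optimised at B3LYP-D3(BJ)/def2-SVP, serves both levels.

This step's reaction energy reads 3.6 kcal/mol at M06-2X/def2-TZVP and 6.9 kcal/mol at ωB97M-V/def2-TZVP; the shift is +3.3 kcal/mol.

Within the class, over 149 counted steps, the same change of level shifts the reaction energy by +3.3 kcal/mol in the median, by +2.9 kcal/mol to +3.8 kcal/mol in eight of ten; this step is among those counted and lies inside that span.

As to a further step of the class, the estimate of the reaction energy at ωB97M-V/def2-TZVP is the value at M06-2X/def2-TZVP plus 3.3 kcal/mol, give or take 0.5 kcal/mol (how far that span reaches from its median); it is the shift's spread that the margin measures: how near either level comes to the true value is another matter.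

On this step 3.6 kcal/mol plus 3.3 kcal/mol gives 6.9 kcal/mol, which is the value computed at ωB97M-V/def2-TZVP to the tenth.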